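How near do the two carbon ends of this cation stand at the top of the climb, and how high is that top? The step as drawn is `CO[C:9](C(=[OH+])/[CH:5]=[CH:4]/C(C)(C)C)=[CH2:6]>>CO[C+:9]1C(O)=[CH:5][C@@H:4](C(C)(C)C)[CH2:6]1`.

As drawn, from left to right, this step is a Nazarov cyclisation.

Start with the left side, an open chain. Its central carbon holds the oxygen with the hydrogen and the formal positive charge. One arm of the chain is C9, which carries a methoxy group and is double-bonded to C6, a methylene end. The other arm is C5, double-bonded to C4, and C4 carries a tert-butyl group. On the right side, C6 and C4 are joined, and a five-membered ring holds C9, the hydroxyl-bearing carbon, C5, C4 and C6. The formal positive charge now stands on C9, beside the methoxy group. In the drawing one bond forms, C6-C4, and none breaks. C6-C9 drops to a single bond, and C5-C4 drops to a single bond, as does the double bond between the central carbon and its oxygen. A new double bond appears between C5 and the hydroxyl-bearing carbon.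

The first thing to ask concerns the gap between the two ends: what is left of it at the top? The transition state has C6-C4 at 2.34 Å at the transition state, and the path ends with C6-C4 at 1.54 Å at the product end of the path.

How far has each of the bonds changed at that point? The charges are IAO charges and the bond orders are of Wiberg's kind, in the IAO basis, at B3LYP-D3(BJ)/def2-SVP. The saddle point has C6-C4 with a bond order of 0.32 at the transition state, C6-C9 with a bond order of 1.44 and C5-C4 with a bond order of 1.36. C6-C4 has covered 28% of the way to its product bond order. The saddle point is early.

One end of the new bond is a bare methylene and the other bears the tert-butyl group. Does either end change its charge on the way up? For the methylene end, the calculation sets a charge of -0.24 e on C6 at the reactant end of the path beside a charge of -0.25 e on C6 at the transition state. For the other end, the pair is a charge of 0.03 e on C4 at the reactant end of the path and a charge of 0.03 e on C4 at the transition state.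

Now the height of the climb. Unless something else is named, an energy here is a free energy (harmonic, 1 M) at ωB97M-V/def2-TZVP on geometries from B3LYP-D3(BJ)/def2-SVP in the gas phase, and a barrier is counted from the reactant at its lowest located minimum. For this ring closure the calculation arrives at a barrier in free energy (harmonic, 1 M) above the reactant at its lowest located minimum at ωB97M-V/def2-TZVP//B3LYP-D3(BJ)/def2-SVP in the gas phase that comes to 21.9 kcal/mol.

What does a continuum around the cation do to that climb? Going from the gas phase to the SMD (solvation model based on density) continuum model of toluene at B3LYP-D3(BJ)/def2-SVP, in electronic energy, lowers the barrier, counted from the reactant at its lowest located minimum, by 1.8 kcal/mol. With the other medium, going from the gas phase to the SMD (solvation model based on density) continuum model of acetonitrile at B3LYP-D3(BJ)/def2-SVP, in electronic energy, lowers the barrier, counted from the reactant at its lowest located minimum, by 4.4 kcal/mol.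

Where does the step end, once the ring is closed? The two sides stand apart by a reaction energy of -12.0 kcal/mol in free energy (harmonic, 1 M) between the separate, relaxed molecules of the two sides at ωB97M-V/def2-TZVP//B3LYP-D3(BJ)/def2-SVP in the gas phase.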